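Read from the structures as drawn, the reaction `Fc1cc(F)cc([C:7]2=[CH:2][CH2:6][CH2:1]2)c1>>Fc1cc(F)cc([C:7]([CH:2]=[CH2:6])=[CH2:1])c1` carries a single substituent on its reacting atoms: a phenyl ring bearing two fluorine atoms, attached to C7 through one of its ring carbons. Both fluorine atoms stand meta to that point of attachment, so neither lies on a ring carbon directly adjacent to it. All other positions on the reacting atoms are taken by hydrogen: C2 bears one hydrogen, C6 bears two and C1 bears two, while C7 bears none. The reactant is a cyclobutene whose four-membered ring runs C7, C2, C6, C1 and back to C7. C7 and C2 are its two alkene carbons, and C6 and C1 are its two methylene carbons. C2 and C1 are the ring neighbours of C7, and C6 stands across the ring from it. As drawn, from left to right, this step is an electrocyclic ring opening of a cyclobutene.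

One bond breaks as drawn: C6-C1, the ring bond that joins the two methylene carbons. The other three changes lie among the same four carbons. C6-C2 rises to a double bond. C7-C1 rises to a double bond. C2-C7 drops to a single bond. The product is therefore an open-chain diene in which the four carbons run C1, C7, C2, C6, with C2-C7 as the single bond between the two double bonds. C1 and C6 are now the two terminal methylene ends of that chain, and each keeps its two hydrogens. C2 keeps its one hydrogen and stands at an inner position of the diene. The fluorinated phenyl ring stays on C7, the other inner position, so the substituent sits on an inner carbon of the diene and both chain ends carry hydrogen alone. The four-membered ring is gone, and the fluorinated phenyl ring is the one ring left in the product. No atom enters or leaves, no hydrogen moves from one carbon to another, and neither structure bears a formal charge, so reactant and product are isomers. Energies are electronic, at B3LYP-D3(BJ)/def2-SVP in the gas phase, counted from the minimum at the reactant end of the path; how far a bond has come means the share made of its change in Wiberg bond order between the path's two ends. This step's barrier is 35.5 kcal/mol and its reaction energy -4.2 kcal/mol. The saddle point in numbers: C6-C1 2.15 Å (bond order 0.61). At the saddle point the breaking bond has come 42% of its way; its class, 210 steps computed alike, has a median of 45%, with eight of ten from 41% to 49%: this step lies at the lower edge of that span, within a point of its end. Halved at the median of their reaction energies, -9.5 kcal/mol, these steps show a median of 46% at the saddle points of the more downhill half and of 43% in the other half: 3 points apart, the more downhill half the further along, but step by step no tie bears it out (a correlation of +0.08 between reaction energy and progress): in this class the two halves do not part clearly; this step is of the less downhill half. Three classes, computed alike and ordered by their median reaction energies, each with that median and, behind it, the median of how far the bonds have come at its saddle points: a diimide reduction of an alkyne, 67 steps: -89.5 kcal/mol, 15%; a cycloreversion of a primary ozonide to a carbonyl oxide and a carbonyl compound, 32 steps: -10.1 kcal/mol, 54%; this step's class, 210 steps: -9.5 kcal/mol, 45%. On a next step of this step's class allow for 4 points to either side of the class's median: eight of ten or more of its steps lie within that.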